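What has to happen to the bonds in `[CH2:9]=[S+:5][O-:7].CCC(=O)/[CH:8]=[CH:1]\C>>CCC(=O)[C@@H:8]1[CH2:9][S:5][O:7][C@@H:1]1C`, and what barrier goes with that step?

Two bonds have to be made, C9-C8 and O7-C1, and no bond has to break outright. The step drawn here, read from left to right, is a 1,3-dipolar cycloaddition of a sulfine (a thiocarbonyl oxide) to an alkene. The sulfine is `[CH2:9]=[S+:5][O-:7]`: three atoms in a row, with the methylene end C9 doubly bonded to S5. S5 carries the formal positive charge and is singly bonded to O7, which carries the formal negative charge. The alkene is `CCC(=O)/[CH:8]=[CH:1]\C`, an open-chain ketone. Its carbon-carbon double bond joins C8 and C1. C8 carries one hydrogen and the carbonyl group, whose other side is an ethyl group; C1 carries one hydrogen and a methyl group. As drawn, the carbonyl group and the methyl group stand cis across that double bond.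

Now pair the ends. C9 bonds to C8, the carbon next to the carbonyl group, and O7 bonds to C1, the carbon with the methyl group. C9-S5 drops to a single bond, and C8-C1 drops to a single bond. S5 and O7 are joined by a single line on both sides of the arrow. At the saddle point the reacting atoms form a ring of five atoms, and the shape is endo, with the ketone's carbonyl group s-cis to the reacting C8-C1 double bond.

The product, `CCC(=O)[C@@H:8]1[CH2:9][S:5][O:7][C@@H:1]1C`, has a new five-membered ring of C8, C9, S5, O7 and C1, and its formal charges are gone. C8 now bears the ketone side chain and C1 the methyl group, each with one hydrogen and each drawn as a stereocentre.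

Barriers from the separated molecules, in electronic energy, in the gas phase, on geometries optimised at B3LYP-D3(BJ)/def2-SVP. -8.9 kcal/mol: by so much this step's barrier moves from B3LYP/def2-SVP, 15.0 kcal/mol, to B3LYP-D3(BJ)/def2-SVP, 6.1 kcal/mol. Over 423 steps of the class, computed alike, that change has a median of -10.3 kcal/mol; its middle eight tenths run from -12.4 kcal/mol to -8.1 kcal/mol: this step lies inside that span. For a next step of this class computed alike: add the class's median to the barrier at B3LYP/def2-SVP and allow for 2.2 kcal/mol: so near the sum came to the barrier at B3LYP-D3(BJ)/def2-SVP in eight of ten or more of these steps. Tried on this step: 4.7 kcal/mol expected, 6.1 kcal/mol found at B3LYP-D3(BJ)/def2-SVP: off by 1.4 kcal/mol, inside the allowance. A basis as small as def2-SVP describes oxidised sulfur poorly. B3LYP-D3(BJ)/def2-SVP puts this step's barrier too low: on the same geometries ωB97M-V/def2-TZVP gives 16.3 kcal/mol.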